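`C[Si](C)(C)C[C:7](=O)[O:9]/[CH:2]=[CH:3]\[CH:5]=[N:8]\C>>C[Si](C)(C)C[C:7](=O)[N:8](C)/[CH:5]=[CH:3]\[CH:2]=[O:9]`

`CC(C)[C:7](=O)[O:9]/[CH:2]=[CH:3]\[CH:5]=[N:8]\C>>CC(C)[C:7](=O)[N:8](C)/[CH:5]=[CH:3]\[CH:2]=[O:9]`

The two reactions shown share their class: either one, taken from left to right as drawn, is a 1,5-shift of an acyl group from oxygen to nitrogen.

The same chain of five atoms runs through the (trimethylsilyl)methyl member and the isopropyl member alike: O9, C2, C3, C5 and N8 in a row, with a methyl group on N8. On the left-hand side of each reaction, the acyl carbon C7 is bonded to O9, and the chain ends in an imine at N8. On the right-hand side, C7 is bonded to N8 in an amide, and the chain ends in an aldehyde at O9. In both reactions the new bond N8-C7 forms and O9-C7 breaks. C2-O9 rises to a double bond, and C5-C3 rises to a double bond. C3-C2 drops to a single bond, and N8-C5 drops to a single bond. The one group that is changed sits directly on C7, an atom whose bonds change, on both sides of each reaction. In the (trimethylsilyl)methyl member, that group is a methylene carbon bonded to C7 and carrying a silicon atom with three methyl groups. In the isopropyl member, it is a carbon bonded to C7 and carrying two methyl groups.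

Structures are not part of the comparison: reactants and products are those of B3LYP-D3(BJ)/def2-SVP, and so are the harmonic frequencies; reaction energies are ranked with their signs, the more negative being the lower, and not ranked at 1.0 kcal/mol or less apart; only the kind of energy changes; level and medium stay B3LYP-D3(BJ)/def2-SVP and the gas phase; right-hand side less left-hand side, taken between the reactant and the product, each at its lowest located minimum: that is either member's reaction energy; free energy is meant at 298.15 K, with each molecule as an ideal gas at 1 atm.

The (trimethylsilyl)methyl member's reaction energy in electronic energy amounts to -6.1 kcal/mol, the isopropyl member's to -7.4 kcal/mol; the isopropyl member's reaction energy is the lower of the two, by 1.3 kcal/mol.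

In free energy the (trimethylsilyl)methyl member shows a reaction energy of -4.3 kcal/mol, the isopropyl member one of -5.3 kcal/mol, 1.0 kcal/mol from each other: no lower member is named.

The difference, the isopropyl member's reaction energy less the (trimethylsilyl)methyl member's, is itself a reaction energy: that of a formal exchange, the isopropyl member's reaction run forwards and the (trimethylsilyl)methyl member's run backwards.

On going from electronic energy to free energy the reaction energy of the (trimethylsilyl)methyl member shifts by +1.8 kcal/mol, the one of the isopropyl member by +2.1 kcal/mol; the difference between the two changes by 0.3 kcal/mol, from -1.3 kcal/mol to -1.0 kcal/mol.

Within the class (169 counted pairs from 148 reactions), by size, reaction energies shift by 1.5 kcal/mol in the median and differences change by 0.6 kcal/mol; eight in ten differences change by no more than 1.1 kcal/mol; a lower member can be named in electronic energy in 108 pairs: in free energy the same member is lower in 98, the other in none, and the call is too close in 10; this pair was itself counted for the class.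

If a further pair from the class is to be judged, take the difference in free energy to be its value in electronic energy: within 1.1 kcal/mol of that value eight times out of ten; the lower member stays the lower in 98 of 108 pairs that can be ranked; single reaction energies are shifted at least twice as much, 1.5 kcal/mol against 0.6 kcal/mol in the median; the counts compare one setting with the other and give no verdict on the harmonic treatment.

The rule, applied to this pair, misses by 0.3 kcal/mol, within the 1.1 kcal/mol allowed; and a ranking is possible in electronic energy (the isopropyl member lower) but not in free energy.

How often such an estimate holds was counted on some computed cases of the class; for further cases it may hold less often.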